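Notes to self, reading the drawing: `c1(-c2nn([c:9]([O-:1])c3-c2c(C)c(C(OCC)=O)n3)Cc2ccccc2)ccccc1.C[CH2:2][Br:4]>>c1cc(-c2nn([c:9](c3-c2c(c(n3)C(=O)OCC)C)[O:1][CH2:2]C)Cc2ccccc2)ccc1.[Br-:4]`. O1 carries the formal negative charge and sits on ring carbon C9. One ring neighbour of C9 is the nitrogen bearing the benzyl group, and the other is a ring-fusion carbon. The ester group, the phenyl group and the ring methyl group sit on other ring atoms. On the other partner, C2 is a methylene carbon bearing a methyl group and Br4. Comparing the two sides, O1-C2 forms and C2-Br4 breaks. In the product O1 is bonded to C9 and C2, and Br4 stands alone as the anion.

The change drawn is a halide displacement at carbon by an aryloxide.

What do I need to pin down? How high is the barrier of this step? Which kind of energy does a quoted figure belong to, and from which zero is it counted?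

For everything below, counting starts at the separated molecules, with gas-phase electronic energy, where nothing else is named. Geometries and energies come from the neural network potential OrbMol v2.

The calculation gives this step a barrier of 11.9 kcal/mol in electronic energy above the separate molecules. One starting conformer underlies the barrier.

Next kind of energy for this saddle point: free energy, with the low modes treated after Grimme. Reminder on that treatment: each vibration's entropy lies between that of a harmonic oscillator and that of a free rotor, the softer the vibration the closer to the rotor, while zero-point energy and enthalpy stay harmonic.

Swapping the kind of energy gives a barrier of 25.0 kcal/mol in free energy (low modes treated after Grimme, 1 atm and 298 K) above the separated molecules. As a shift, on the scale of free energy, the barrier counted from the separate molecules lies 13.1 kcal/mol above its value in electronic energy.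

Now the zero. From where is the barrier counted? Two partners offer two possible zeros: the separated molecules, and the pair they form.

Moving the zero to that pair gives a barrier of 25.8 kcal/mol in electronic energy above the two partners' complex. The electronic barrier is 13.9 kcal/mol higher from the complex of both partners than from the isolated molecules. The same saddle point and zero, taken in the other kind of energy, carry a barrier of 26.8 kcal/mol in free energy above the two partners' complex. The potential was built to copy ωB97M-V in def2-TZVPD.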